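The question: which bonds are made and which are lost in `C/[CH:2]=[CH:9]/[CH:8]=[CH2:7].O=C1C=CC(=O)[CH:5]=[C:6]1F>>C[C@@H:2]1[CH:9]=[CH:8][CH2:7][C@:6]2(F)C(=O)C=CC(=O)[C@H:5]12`, and what sits at the reacting atoms? As drawn, from left to right, this step is a Diels-Alder reaction. Two bonds must be made, C7-C6 and C2-C5, each a new carbon-carbon single bond joining the two molecules. C2-C9 drops to a single bond, C7-C8 drops to a single bond, and C6-C5 drops to a single bond, while C8-C9 rises to a double bond. The molecule on the left of the arrow is an open chain of five carbons with two conjugated double bonds, drawn trans at C2-C9. The molecule beside it is a six-membered carbon ring with two carbonyl groups facing each other across the ring. The right side of the arrow holds one molecule of two fused six-membered rings, and the new ring is made of C2, C9, C8, C7, C6 and C5. C2 carries the methyl group, C6 the fluorine atom and C5 a hydrogen atom, and C7 is the methylene end of the chain. C6 and C5 each stand next to a carbonyl carbon. In the product C2, C5 and C6 are stereocentres, each drawn with a defined configuration. The transition state is endo: the rest of the ring that holds C6 and C5 points towards C8 and C9. For both reaction energies the reactant side's energy is taken off the product side's: a difference between the separate, relaxed molecules of the two sides; the class is one in which two molecules become one; energies, geometries and harmonic frequencies alike come from B3LYP-D3(BJ)/def2-SVP, gas phase. For this step the calculation gives a reaction energy of -40.4 kcal/mol in electronic energy and of -35.3 kcal/mol with zero-point energy: its correction is +5.1 kcal/mol. The correction is a change in zero-point energy, the energy that every vibration keeps even at absolute zero: two molecules end as one, so free motion has turned into further vibrations, and the product side holds more zero-point energy. Across all classes, over 22,029 computed steps in which two molecules become one (none larger than 28 non-hydrogen atoms), the median correction is +4.5 kcal/mol, four in five from +3.4 kcal/mol to +5.6 kcal/mol; without a class to go by, the estimate is the electronic reaction energy plus 4.5 kcal/mol, give or take 1.1 kcal/mol. That count is mostly of cycloadditions, though, and a whole class of any kind can lie outside its margin. Narrowed to this class (4,083 counted steps) the median correction is +5.1 kcal/mol and four in five fall between +3.6 kcal/mol and +5.6 kcal/mol; this step's own correction lies inside that range. The class's rule gives a further step's reaction energy with zero-point energy as its electronic reaction energy plus 5.1 kcal/mol, give or take 1.5 kcal/mol, that range's farthest reach from its median; both margins are on the correction between the two kinds of energy, neither on the level's own error. For this step the count of molecules alone leads to -35.9 kcal/mol, the calculation to -35.3 kcal/mol: a gap of 0.6 kcal/mol, inside the count's margin of 1.1 kcal/mol. With the class's median, -40.4 kcal/mol plus 5.1 kcal/mol, the estimate for this step, -35.3 kcal/mol, meets the computed value to the tenth; of the two the class's rule lands nearer.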